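What do the drawn structures alone allow one to say? The reactant `O=[CH:8][O:3][CH:9]1C[NH:4]1` holds a three-membered ring made of C9, a methylene carbon and the nitrogen N4, which bears one hydrogen. C9 also carries the oxygen O3, and O3 is bonded to the formyl carbon C8, which has a carbonyl oxygen and a hydrogen of its own. In the product `O=[CH:8][NH:4]C[CH:9]=[O:3]` the formyl group stands on nitrogen, and C9 has become an aldehyde carbon.

Which bonds have to change for that? N4-C8 forms. C8-O3 breaks. C9-N4 breaks, and the small ring opens with it. C9-O3 rises to a double bond. The formyl group thus passes from O3 to N4, two atoms that are both bonded to C9. At the saddle point the reacting atoms N4, C8, O3 and C9 form a ring of four atoms. The saddle point and the minima on both sides of it were optimised at B3LYP-D3(BJ)/def2-SVP in the gas phase; each further level is a single point on those structures.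

A sceptic asks what a barrier means until its terms are fixed. Let them be fixed: unless something else is named, an energy here is an electronic energy at B3LYP-D3(BJ)/def2-SVP in the gas phase, and a barrier is counted from the minimum at the reactant end of the path.

How high is the climb to this four-atom ring at the level that found the geometries? The calculation gives a barrier of 37.7 kcal/mol in electronic energy above the minimum at the reactant end of the path at B3LYP-D3(BJ)/def2-SVP in the gas phase. What does the number become when the energy is taken again at another level? The calculation gives a barrier of 39.5 kcal/mol in electronic energy above the minimum at the reactant end of the path at M06-2X/def2-TZVP//B3LYP-D3(BJ)/def2-SVP in the gas phase. And at the third level? There it gives a barrier of 37.5 kcal/mol in electronic energy above the minimum at the reactant end of the path at ωB97M-V/def2-TZVP//B3LYP-D3(BJ)/def2-SVP in the gas phase.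

Where does the path end relative to its start? The calculation gives a reaction energy of -31.1 kcal/mol in electronic energy between the minima at the two ends of the path at B3LYP-D3(BJ)/def2-SVP in the gas phase. The next level in the same order yields a reaction energy of -25.2 kcal/mol in electronic energy between the minima at the two ends of the path at M06-2X/def2-TZVP//B3LYP-D3(BJ)/def2-SVP in the gas phase. The third one yields a reaction energy of -28.2 kcal/mol in electronic energy between the minima at the two ends of the path at ωB97M-V/def2-TZVP//B3LYP-D3(BJ)/def2-SVP in the gas phase.

By how much, then, does the barrier move against the geometry's own level? According to the calculation, in electronic energy in the gas phase, the change from B3LYP-D3(BJ)/def2-SVP to M06-2X/def2-TZVP//B3LYP-D3(BJ)/def2-SVP raises the barrier, counted from the minimum at the reactant end of the path, by 1.7 kcal/mol. For the remaining level, in electronic energy in the gas phase, the change from B3LYP-D3(BJ)/def2-SVP to ωB97M-V/def2-TZVP//B3LYP-D3(BJ)/def2-SVP moves the barrier, counted from the minimum at the reactant end of the path, by 0.2 kcal/mol, which counts as about the same.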